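Let's start with what you can read off the drawing of the reactant, `COC[C@@H:5](C)[CH2:2][N+:4](C)(C)[O-:6]`. N4 carries a formal plus charge. It holds two methyl groups, the methylene carbon C2, and O6, which carries a formal minus charge. Next to C2 sits C5, with a methyl group, a methoxymethyl group and the hydrogen H5. So the negatively charged oxygen and the hydrogen on C5 belong to one molecule, linked through N4 and C2.

What comes out? One product is `[CH2:2]=[C:5](C)COC`, the other `C[N:4](C)[OH:6]`. Which atom takes H5? O6 does. Which carbon does N4 let go of? C2. And what becomes of C2 and C5? They end up as the two carbons of the double bond, with the methyl and methoxymethyl groups on C5 and two hydrogens on C2. Compare the two sides and you have your list: H5-O6 forms, H5-C5 breaks, C2-N4 breaks, and C5-C2 rises to a double bond.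

Now, what is open? Where along the path does the transition state lie, and how high is it? Do H5-C5 and H5-O6 change together or one after the other? And where does C2-N4 stand at the transition state?

You need two conventions for what comes next. The level is B3LYP-D3(BJ)/def2-SVP in the gas phase and the energies are given in electronic energy, unless something else is named; a barrier is counted from the minimum at the reactant end of the path. By bond order is meant the Wiberg bond order in the IAO basis, by charge the IAO charge.

Let's walk the path from the reactant end. You have three contacts to watch: H5 with O6, H5 with C5, and C2 with N4. 1% into the stretch of the path in which the bonds change, the electronic energy at B3LYP-D3(BJ)/def2-SVP in the gas phase stands at 2.7 kcal/mol above the minimum at the reactant end of the path; H5-O6 is 1.87 Å long (bond order 0.07), H5-C5 is 1.11 Å long (0.85), C2-N4 is 1.60 Å long (0.84).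

Next, look for the top of the climb. Where is it? The transition state lies at 58% of the stretch of the path in which the bonds change. How high is it? The calculation finds an 18.9 kcal/mol barrier in electronic energy above the minimum at the reactant end of the path at B3LYP-D3(BJ)/def2-SVP in the gas phase. Beside it stands a 26.6 kcal/mol barrier in electronic energy above the minimum at the reactant end of the path at ωB97M-V/def2-TZVP//B3LYP-D3(BJ)/def2-SVP in the gas phase.

How far have the bonds come at that top? Judged by how far the bond changes have come, the transition state is central, and H5-O6, H5-C5 and C2-N4 are about equally far along at the transition state. Now take the bonds one at a time: H5-O6 reaches half of its change at 58% of the stretch of the path in which the bonds change, H5-C5 reaches half of its change at 58% of that stretch, and C2-N4 reaches half of its change at 56% of that stretch.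

What about the two bonds to the moving hydrogen? Along the path H5-C5 and H5-O6 change together. And the path as a whole? Along the path the bonds change in one stage.

Now go on towards the product end and look at the same three contacts again. 99% into the stretch of the path in which the bonds change, the electronic energy at B3LYP-D3(BJ)/def2-SVP in the gas phase stands at 6.7 kcal/mol above the minimum at the reactant end of the path; H5-O6 is 0.99 Å long (bond order 0.80), H5-C5 is 1.99 Å long (0.06), C2-N4 is 2.44 Å long (0.09).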